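Which groups sit on or next to the reacting atoms in `O=[C:2]1[CH2:9][C@@H:3](C2CC2)[O:5]1>>O=[C:2]=[O:5].C1CC1[CH:3]=[CH2:9]`? C3 carries a cyclopropyl group and one hydrogen beside its ring neighbours O5 and C9, and its configuration is drawn as fixed. C9, next to it, is a methylene carbon with two hydrogens. C2 carries the carbonyl oxygen, which has no label of its own, and O5 stands between C2 and C3.

The step drawn here, read from left to right, is a loss of carbon dioxide from a beta-lactone ([2+2] cycloreversion to an alkene).

What exactly is the reactant? `O=[C:2]1[CH2:9][C@@H:3](C2CC2)[O:5]1` is a cyclic ester, and its ring has four members. Going round that ring one meets C2, C9, C3 and O5, and then C2 again. The ester oxygen of the molecule is O5, and the carbon of the ester group is C2. The only substituent on the ring apart from the carbonyl oxygen is the cyclopropyl group on C3.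

What are the two products? `O=[C:2]=[O:5]` is carbon dioxide: its carbon is C2, one of its oxygens is O5, and the other is the carbonyl oxygen of the reactant. `[CH2:9]=[CH:3]C1CC1` is vinylcyclopropane: C3 still bears the cyclopropyl group and its hydrogen, and C9 is now a methylene end with its two hydrogens.

Which bonds change? Two bonds break, C9-C2 and C3-O5, and these two share no atom. Each of the four ring atoms thus parts from one ring neighbour. The other two ring bonds remain in place: C9-C3 rises to a double bond, and O5-C2 rises to a double bond. No new pair of atoms becomes bonded in this step.

What stays as it was? The three carbons of the cyclopropyl group have no labels, and none of their bonds is among those that change. The link from that group to C3 is a single bond on both sides of the arrow. The fixed configuration drawn at C3 is gone in the product, where C3 is a carbon of the double bond. One molecule enters the step, and two leave it.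

How far a bond has come means the share that it has made of its change in Wiberg bond order between the path's two ends; energies are electronic, at B3LYP-D3(BJ)/def2-SVP, in the gas phase, counted from the minimum at the reactant end of the path. 32.7 kcal/mol up to the saddle point, -13.4 kcal/mol from end to end of the path. The saddle point in numbers: C9-C2 1.73 Å (bond order 0.62) and C3-O5 2.21 Å (bond order 0.18).

There the two breaking bonds have come 57% of their way on the mean; in its class, 142 steps computed alike, the median is 59% and eight of ten lie between 57% and 60%: this step lies at the lower edge of that span. Halved at the median of their reaction energies, -14.7 kcal/mol, these steps show a median of 59% at the saddle points of the more downhill half and of 59% in the other half: in this class the two halves do not part clearly; this step is of the less downhill half. Over 87 classes computed alike the classes' saddle points lie at a median of 27% in the most downhill third of the classes, by their median reaction energies (-107.9 kcal/mol to -31.5 kcal/mol), of 39% in the middle third and of 51% in the third at the uphill end (-9.5 kcal/mol to +39.7 kcal/mol); this step's class, at -14.7 kcal/mol, stands in the middle third; for related steps textbooks know this direction, the more downhill the earlier the saddle point, as the Hammond postulate. In 0 of every 100 steps of this step's class the bond that stands in C9-C2's place is further along at the saddle point than the one in C3-O5's, in 98 the other way round; in 2 the two are level or no call can be made; in this step C3-O5 is the further along.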